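At the reactant end of the path there are two molecules, and the reaction to trace is `O=c1o[cH:6][cH:3][cH:2][c:8]1Cl.CS[C:7]#[CH:1]>>CS[C:7]1=[CH:1][C@:8]2(Cl)C(=O)O[C@H:6]1[CH:3]=[CH:2]2`. As drawn, from left to right, this step is a Diels-Alder reaction of a 2-pyrone with an alkyne. The pyrone `O=c1o[cH:6][cH:3][cH:2][c:8]1Cl` is a six-membered ring of five carbons and one oxygen. C8 carries the chlorine and is bonded to the carbonyl carbon. C6 carries a hydrogen and is bonded to the ring oxygen. C2 and C3 link these two atoms, so the ring offers the chain C8, C2, C3, C6. The alkyne `[CH:1]#[C:7]SC` holds a triple bond, C1-C7, with a hydrogen on C1 and a methylthio group on C7.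

Two bonds form: C8-C1 and C6-C7. Each end of the chain takes one carbon of the alkyne. In the drawn product C2-C3 is a double bond, C8-C2 and C3-C6 are single bonds, and C1-C7 is a double bond. C8 and C6 are the bridgeheads there, joined by three bridges: C1 and C7, C2 and C3, and the carbonyl carbon with the ring oxygen. The chlorine stays on C8, the methylthio group stays on C7, C1 and C6 keep their hydrogens, and the ring oxygen stays bonded to C6.

The path runs in one stage. Throughout, the charges are IAO charges and the bond orders are of Wiberg's kind, in the IAO basis. Where on the path does the transition state lie? The transition state lies at 41% of the stretch of the path in which the bonds change.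

How far have C8-C1 and C6-C7 come at that transition state? The two forming bonds have made 34% of their change in bond order at the transition state, on average: by that measure (under 40% early, over 60% late) it is early; where it lies on the way, in per cent of the stretch, is another measure.

For the energies, barriers are counted from the complex of the two partners; unless something else is named they are given in electronic energy, in the gas phase, at B3LYP-D3(BJ)/def2-SVP. How high does the transition state stand? The calculation finds a barrier of 22.1 kcal/mol in electronic energy above the complex of the two partners at B3LYP-D3(BJ)/def2-SVP in the gas phase. Beside it stands a barrier of 24.6 kcal/mol in electronic energy above the complex of the two partners at ωB97M-V/def2-TZVP//B3LYP-D3(BJ)/def2-SVP in the gas phase.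

What do C8-C1 and C6-C7 look like further along the stretch? At 51% of the stretch of the path in which the bonds change the electronic energy at B3LYP-D3(BJ)/def2-SVP in the gas phase is 20.5 kcal/mol above the complex of the two partners, with C8-C1 at 2.13 Å (bond order 0.45), C6-C7 at 2.10 Å (0.48).

Which distances do C8-C1 and C6-C7 reach toward the close of the stretch? At 98% of that stretch the energy is -18.8 kcal/mol, with C8-C1 at 1.67 Å (bond order 0.90), C6-C7 at 1.60 Å (0.94). The point at 98% of that stretch is not the path's end: its energy stands 13.1 kcal/mol above the minimum at the product end of the path. The step carries a -31.9 kcal/mol reaction energy in electronic energy between the minima at the two ends of the path at B3LYP-D3(BJ)/def2-SVP in the gas phase.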